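`CC[c:5]1o[cH:9][cH:6][cH:8]1.Fc1cccc([CH:3]=[O:7])c1`

The ethyl group sits on C5, which is bonded to the oxygen of the five-membered ring, while C9, on the other side of that oxygen, carries only hydrogen. C3, the aldehyde carbon, bears the phenyl ring with its fluorine in the meta position and is doubly bonded to O7. The reaction as drawn is `CC[c:5]1o[cH:9][cH:6][cH:8]1.Fc1cccc([CH:3]=[O:7])c1>>CC[C@:5]12O[C@H:9]([CH:6]=[CH:8]1)[O:7][C@@H:3]2c1cccc(F)c1`. The step drawn here, read from left to right, is a hetero-Diels-Alder reaction of a diene with a heterodienophile. In the drawn product, C5-C3 and C9-O7 are new bonds, C3-O7 drops to a single bond, C8-C6 rises to a double bond, and C5-C8 and C6-C9 drop to single bonds.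

From these structures one would expect the five-membered ring to give up its aromatic stabilisation and get little of it back in the bicyclic adduct. The forecaster judged the carbonyl a poor partner for this step. It reasoned that a strong pi bond would be lost and, mistakenly, that the new carbon-carbon and carbon-oxygen bonds would repay less than two carbon-carbon bonds, when in fact a carbon-oxygen single bond is about as strong as a carbon-carbon one. The forecaster concluded that the barrier would lie above that of the same ring with an alkene. It also concluded that these costs would nearly cancel the gain from the new bonds, leaving the reaction close to balance or slightly uphill.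

For what follows, unless something else is named, an energy here is an electronic energy at ωB97M-V/def2-TZVP on geometries from B3LYP-D3(BJ)/def2-SVP in the gas phase and a barrier is counted from the separated molecules. The endo saddle point, in which the reacting atoms form a ring of six atoms, has a 23.1 kcal/mol barrier above the separated molecules, in electronic energy at ωB97M-V/def2-TZVP//B3LYP-D3(BJ)/def2-SVP in the gas phase. For the height of this saddle point, the blind forecast of 32.0 kcal/mol for the barrier in electronic energy above the separated molecules at ωB97M-V/def2-TZVP//B3LYP-D3(BJ)/def2-SVP in the gas phase was 8.9 kcal/mol too high.

Other kinds of energy give other numbers for the same saddle point. Zero-point energy comes first, and the calculation gives a 24.5 kcal/mol barrier above the separated molecules, in electronic energy with zero-point energy at ωB97M-V/def2-TZVP//B3LYP-D3(BJ)/def2-SVP in the gas phase. Next comes a 23.8 kcal/mol barrier above the separated molecules, in enthalpy at ωB97M-V/def2-TZVP//B3LYP-D3(BJ)/def2-SVP in the gas phase. Free energy opens at a 38.3 kcal/mol barrier above the separated molecules, in free energy (harmonic, 1 atm) at ωB97M-V/def2-TZVP//B3LYP-D3(BJ)/def2-SVP in the gas phase. The treatment of low modes leads to a 39.0 kcal/mol barrier above the separated molecules, in free energy (low modes after Grimme, 1 atm) at ωB97M-V/def2-TZVP//B3LYP-D3(BJ)/def2-SVP in the gas phase. The standard state of a free energy for dissolved species is the reference concentration at which each species is taken to be present. A change of standard state brings a 36.4 kcal/mol barrier above the separated molecules, in free energy (harmonic, 1 M) at ωB97M-V/def2-TZVP//B3LYP-D3(BJ)/def2-SVP in the gas phase, and the low-mode treatment on that state gives a 37.1 kcal/mol barrier above the separated molecules, in free energy (low modes after Grimme, 1 M) at ωB97M-V/def2-TZVP//B3LYP-D3(BJ)/def2-SVP in the gas phase.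

The geometries can also be kept while the method changes. With the saddle point and the minima on both sides kept as optimised at B3LYP-D3(BJ)/def2-SVP, the barrier in electronic energy above the separated molecules in the gas phase comes to 22.7 kcal/mol at B3LYP-D3(BJ)/def2-SVP, 18.4 kcal/mol at PBE0-D3(BJ)/def2-SVP, 26.0 kcal/mol at ωB97X-D/def2-TZVP and 23.1 kcal/mol at ωB97M-V/def2-TZVP. Against the geometry's own level, going from B3LYP-D3(BJ)/def2-SVP to PBE0-D3(BJ)/def2-SVP//B3LYP-D3(BJ)/def2-SVP, in electronic energy in the gas phase, lowers the barrier, counted from the separated molecules, by 4.3 kcal/mol. Likewise, going from B3LYP-D3(BJ)/def2-SVP to ωB97X-D/def2-TZVP//B3LYP-D3(BJ)/def2-SVP, in electronic energy in the gas phase, raises the barrier, counted from the separated molecules, by 3.3 kcal/mol.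

Continuum media come last, and the barrier, counted from the separated molecules, moves by 0.4 kcal/mol on the way from the gas phase into a conductor-like polarizable continuum model of acetonitrile, at B3LYP-D3(BJ)/def2-SVP, in electronic energy: the two values count as about the same. Next, the barrier, counted from the separated molecules, moves by 0.6 kcal/mol on the way from the gas phase into the SMD (solvation model based on density) continuum model of acetonitrile, at B3LYP-D3(BJ)/def2-SVP, in electronic energy: the two values count as about the same. Then, the barrier, counted from the separated molecules, moves by 0.2 kcal/mol on the way from the gas phase into a conductor-like polarizable continuum model of toluene, at B3LYP-D3(BJ)/def2-SVP, in electronic energy: the two values count as about the same. Finally, the barrier, counted from the separated molecules, moves by 1.0 kcal/mol on the way from the gas phase into the SMD (solvation model based on density) continuum model of toluene, at B3LYP-D3(BJ)/def2-SVP, in electronic energy: the two values count as about the same.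

The path closes with a reaction energy of 6.6 kcal/mol between the minima at the two ends of the path, in electronic energy at ωB97M-V/def2-TZVP//B3LYP-D3(BJ)/def2-SVP in the gas phase. The geometry's own level has a reaction energy of 13.7 kcal/mol between the minima at the two ends of the path, in electronic energy at B3LYP-D3(BJ)/def2-SVP in the gas phase. The step also carries a reaction energy of 2.0 kcal/mol between the separate, relaxed molecules of the two sides, in electronic energy at ωB97M-V/def2-TZVP//B3LYP-D3(BJ)/def2-SVP in the gas phase. The blind forecast of 2.0 kcal/mol for the reaction energy in electronic energy between the separate, relaxed molecules of the two sides at ωB97M-V/def2-TZVP//B3LYP-D3(BJ)/def2-SVP in the gas phase was exactly right, which counts as a hit.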